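In `C1CC1[NH2+:6][BH3-:7].C/[N:4]=[CH:1]/c1ccoc1>>C1CC1[NH:6][BH2:7].C[NH:4][CH2:1]c1ccoc1` the bonds to be made are H6-N4 and H7-C1, and the bonds to be broken are H6-N6 and B7-H7. As drawn, from left to right, this step is a transfer of two hydrogens from an amine borane to an imine.

What sits at the reacting atoms of the amine borane? In `[BH3-:7][NH2+:6]C1CC1`, N6 has a formal positive charge and bears a cyclopropyl group, H6, a further hydrogen and B7. B7 has a formal negative charge and bears H7 and two further hydrogens.

What sits at the reacting atoms of the imine? In `C/[N:4]=[CH:1]/c1ccoc1`, C1 and N4 are joined by a double bond. N4 bears a methyl group. C1 bears one hydrogen and a furan ring, attached through a ring carbon that is not bonded to the ring oxygen.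

Where does each hydrogen go? H6 passes from N6 to N4, and H7 passes from B7 to C1. C1-N4 drops to a single bond.

What is new in the products? In `C[NH:4][CH2:1]c1ccoc1`, N4 now bears the former H6, and C1 bears the former H7 as its second hydrogen. `[BH2:7][NH:6]C1CC1` is drawn with no formal charges: N6 now bears one hydrogen, and B7 two.

The geometries come from B3LYP-D3(BJ)/def2-SVP; the barriers, electronic energies in the gas phase, count from the separated molecules. This step's barrier is 8.4 kcal/mol at B3LYP-D3(BJ)/def2-SVP and 12.9 kcal/mol at B3LYP-D3(BJ)/def2-TZVP: it moves by +4.5 kcal/mol. In its class 122 steps are computed alike, median move +4.6 kcal/mol; the middle eight tenths reach from +4.1 kcal/mol to +5.8 kcal/mol: this step lies inside that span. Take what B3LYP-D3(BJ)/def2-SVP gives for the barrier of a next step computed alike, add the class's median, and the result estimates the B3LYP-D3(BJ)/def2-TZVP barrier within an allowance of 1.2 kcal/mol: it held in eight of ten or more of these steps. Before anything is added, this step's two barriers stand 4.5 kcal/mol apart; the class's median added gives a sum of 13.0 kcal/mol, 0.1 kcal/mol away: within the allowance. This step is not among the 122 steps counted.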